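I read the bonds to be made and broken straight off the drawing: `N#C[C@@H:1]1[CH:4]=[C:9](C(F)(F)F)[O:6]1>>N#C/[CH:1]=[CH:4]/[C:9](C(F)(F)F)=[O:6]`. O6-C1 breaks. That is the one bond lost. The reactant as drawn holds a four-membered ring. Its members are C1, C4, C9 and O6. Breaking O6-C1 opens that ring. No pair of atoms that stood apart gets joined. The rest of the change happens inside bonds that already exist. O6-C9 rises to a double bond. C4-C1 rises to a double bond. C9-C4 drops to a single bond. C1 carries the cyano group and a hydrogen. C4 carries a hydrogen. C9 carries the trifluoromethyl group.

As drawn, from left to right, this step is a four-electron ring opening of a 2H-oxete.

One saddle point lies between these two structures. How high does it stand? Counted from where? What happens to that height when I swap the method and keep the structures? What does a continuum medium do to it? I take these in that order and settle each one before I move on.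

I fix my convention now: what follows is electronic energy at ωB97M-V/def2-TZVP on geometries from B3LYP-D3(BJ)/def2-SVP in the gas phase wherever nothing else is named, with each barrier counted from the reactant at its lowest located minimum. The calculation assigns this step a 26.5 kcal/mol barrier in electronic energy above the reactant at its lowest located minimum at ωB97M-V/def2-TZVP//B3LYP-D3(BJ)/def2-SVP in the gas phase.

Next, the starting point. This is one molecule, so there are two partners nowhere in the count. I still have a second zero to check. Counted that way, the step has a 26.5 kcal/mol barrier in electronic energy above the minimum at the reactant end of the path at ωB97M-V/def2-TZVP//B3LYP-D3(BJ)/def2-SVP in the gas phase.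

Now I hold the structures still and swap the method. Keeping the structures of the saddle point and of the minima on both sides as B3LYP-D3(BJ)/def2-SVP gave them, the barrier in electronic energy above the reactant at its lowest located minimum in the gas phase is 21.9 kcal/mol at B3LYP-D3(BJ)/def2-SVP, 21.4 kcal/mol at B3LYP/6-31G(d), 28.6 kcal/mol at M06-2X/6-311+G(d,p), 26.5 kcal/mol at ωB97X-D/def2-TZVP and 26.5 kcal/mol at ωB97M-V/def2-TZVP.

I take the shifts one at a time, each against the level that made the geometry. In electronic energy in the gas phase, the change from B3LYP-D3(BJ)/def2-SVP to B3LYP/6-31G(d)//B3LYP-D3(BJ)/def2-SVP moves the barrier, counted from the reactant at its lowest located minimum, by 0.5 kcal/mol, which counts as about the same. Then the next method: in electronic energy in the gas phase, the change from B3LYP-D3(BJ)/def2-SVP to M06-2X/6-311+G(d,p)//B3LYP-D3(BJ)/def2-SVP raises the barrier, counted from the reactant at its lowest located minimum, by 6.7 kcal/mol. And the third: in electronic energy in the gas phase, the change from B3LYP-D3(BJ)/def2-SVP to ωB97X-D/def2-TZVP//B3LYP-D3(BJ)/def2-SVP raises the barrier, counted from the reactant at its lowest located minimum, by 4.6 kcal/mol.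

Last comes the continuum. I have two solvents, with two models each. Going from the gas phase to a conductor-like polarizable continuum model of acetonitrile at B3LYP-D3(BJ)/def2-SVP, in electronic energy, moves the barrier, counted from the reactant at its lowest located minimum, by 0.5 kcal/mol, which counts as about the same. The second model for this solvent stands beside it: going from the gas phase to the SMD (solvation model based on density) continuum model of acetonitrile at B3LYP-D3(BJ)/def2-SVP, in electronic energy, moves the barrier, counted from the reactant at its lowest located minimum, by 0.5 kcal/mol, which counts as about the same. Now the other solvent. Going from the gas phase to a conductor-like polarizable continuum model of toluene at B3LYP-D3(BJ)/def2-SVP, in electronic energy, moves the barrier, counted from the reactant at its lowest located minimum, by 0.2 kcal/mol, which counts as about the same. And its second model: going from the gas phase to the SMD (solvation model based on density) continuum model of toluene at B3LYP-D3(BJ)/def2-SVP, in electronic energy, moves the barrier, counted from the reactant at its lowest located minimum, by 0.2 kcal/mol, which counts as about the same.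

Where does the step lead? The ring opening has a -28.2 kcal/mol reaction energy in electronic energy between the minima at the two ends of the path at ωB97M-V/def2-TZVP//B3LYP-D3(BJ)/def2-SVP in the gas phase. The step shows a -33.2 kcal/mol reaction energy in electronic energy between the minima at the two ends of the path at B3LYP-D3(BJ)/def2-SVP in the gas phase.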